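`NC(O)[N:9]=[C:8]=O.C[CH3:6]`

On seeing the structures, the forecaster thought of a four-centre addition of an alkane carbon-hydrogen bond to the carbon-nitrogen double bond of an isocyanate. The forecaster reasoned that ethane would be a poor nucleophile and a poor hydrogen donor, so that carbon-carbon bond making and the hydrogen shift would have to go in one four-membered arrangement with poor orbital overlap. A barrier of the very high kind was expected on those grounds. The forecaster argued that the substituent on N9 would make N9 a slightly better hydrogen acceptor, but that it would also damp the electrophilicity of C8. The forecaster thought the methyl group on C6 would help marginally, and it reasoned that these effects would cancel and leave the barrier it thought typical of such insertions. For the geometry, the forecaster pictured the hydrogen close to nitrogen, while the carbon-carbon contact was expected to stay long. Its overall guess was a central transition state.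

Now my own reading of the drawings. The reactants are `NC(O)[N:9]=[C:8]=O` and `C[CH3:6]`, and the single product is `C[CH2:6][C:8](=O)[NH:9]C(N)O`. C6-C8 forms, N9-H6 forms and C6-H6 breaks. N9-C8 is drawn double in the reactant and drops to a single bond in the product. The four reacting atoms C6, H6, N9 and C8 make up a ring of four at the transition state.

Geometry comes next. The calculation gives 1.92 Å for C6-C8 and 1.38 Å for N9-H6 and 1.33 Å for C6-H6 at the transition state. A note to self on definitions, needed for what comes below: charges are IAO charges and bond orders are Wiberg bond orders in the IAO basis, at B3LYP-D3(BJ)/def2-SVP on the data set's geometries. For the hydrogen's two partners the calculation gives a bond order of 0.36 for C6-H6 at the transition state and a bond order of 0.32 for N9-H6. For the two bonds at C8 it gives a bond order of 0.47 for C6-C8 and a bond order of 1.51 for N9-C8. On how far each has come: C6-C8 stands at 49% of its change in bond order, N9-H6 stands at 36% of its change in bond order, and C6-H6 stands at 63% of its change in bond order. On the hydrogen's two bonds: C6-H6 is further along than N9-H6 at the transition state. As an average, the three forming and breaking bonds have made 49% of their change in bond order on average at the transition state, and the calculation also gives a synchronicity of 0.86 at the transition state. The charges around the ring come out as -0.42 e on C6 at the transition state, 0.32 e on H6 and -0.44 e on N9. The remaining ring atom carries 0.46 e on C8.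

With the ring described, the question is how high it sits. Convention, written down once: what follows is electronic energy at B3LYP-D3/TZVP in the gas phase wherever nothing else is named, with each barrier counted from the separate reactants, each as the data set optimised it on its own. Bond orders and charges are ours, at B3LYP-D3(BJ)/def2-SVP on the geometries of the RGD1 data set; the energies are that set's own, at B3LYP-D3/TZVP; the set assigned the saddle point to this reaction with a trained classifier, and it reports no path followed from it at a DFT level. The calculation gives a barrier of 70.0 kcal/mol in electronic energy at B3LYP-D3/TZVP in the gas phase (above the separate reactants, each as the data set optimised it on its own). For the balance of the two sides it gives a -15.9 kcal/mol reaction energy in electronic energy at B3LYP-D3/TZVP in the gas phase (between the molecules of the two sides, each as the data set optimised it on its own). For the way back it gives an 86.0 kcal/mol reverse barrier in electronic energy at B3LYP-D3/TZVP in the gas phase (above the product as the data set optimised it on its own).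

Now item by item. On the barrier: the blind forecast of 60.0 kcal/mol for the barrier in electronic energy at B3LYP-D3/TZVP in the gas phase (above the separate reactants, each as the data set optimised it on its own) lies 10.0 kcal/mol under the calculated value. On the carbon-carbon distance: the blind forecast of 2.15 Å for C6-C8 at the transition state is 0.23 Å longer than the calculated value. On the nitrogen-hydrogen distance: the forecast of 1.35 Å for N9-H6 is 0.03 Å shorter than the calculated value and counts as a hit. On the position of the saddle point: the blind forecast that the transition state would be central holds: the saddle point is central.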